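How does the allylic chain in this compound get from oxygen to sulfur, and in what sequence do its bonds change?

Good question, so let us take it slowly and stand at the reactant end of the path, with every bond still as drawn. The reaction is `Clc1ccccc1S[C:4]([O:5][CH2:6][CH:3]=[CH2:2])=[S:9]>>Clc1ccccc1S[C:4](=[O:5])[S:9][CH2:2][CH:3]=[CH2:6]`. The step drawn here, read from left to right, is a concerted [3,3] rearrangement of an O-allylic thiono compound to the S-allylic thiolo compound.

Start with the left-hand structure. C4 carries three things: the sulfur that bears the chlorophenyl ring, a single bond to O5 and a double bond to S9. O5 is bonded to the methylene carbon C6, C6 is bonded to C3, and C3 is joined by a double bond to the terminal carbon C2. Read along the atoms in turn: S9, C4, O5, C6, C3, C2. The two ends of that chain are S9 and C2.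

Now compare the right-hand structure. S9-C2 forms and O5-C6 breaks. As drawn, C4-O5 rises to a double bond and S9-C4 drops to a single bond. In the allylic part, C6-C3 rises to a double bond and C3-C2 drops to a single bond. The chlorophenyl ring and the sulfur attached to it stand unchanged on both sides. At the transition state the reacting atoms form a ring of six atoms, and its shape is a boat: they lie roughly as in the boat form of cyclohexane. Along the path the bonds change in one stage.

Before we walk along the path, a word on the numbers. The level is B3LYP-D3(BJ)/def2-SVP in the gas phase and the energies are given in electronic energy, unless something else is named; a barrier is counted from the minimum at the reactant end of the path. Bond orders are Wiberg bond orders in the IAO basis.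

The atoms to look at are S9 and C2, and then O5 and C6. At 24% of the stretch of the path in which the bonds change the electronic energy at B3LYP-D3(BJ)/def2-SVP in the gas phase is 22.2 kcal/mol above the minimum at the reactant end of the path, with S9-C2 at 2.71 Å (bond order 0.16), O5-C6 at 1.77 Å (0.58).

Where does the transition state lie? 33% of the stretch of the path in which the bonds change lies before the transition state.

How high does it stand? The calculation places it at a barrier of 23.5 kcal/mol above the minimum at the reactant end of the path, in electronic energy at B3LYP-D3(BJ)/def2-SVP in the gas phase. Beside it stands a barrier of 28.7 kcal/mol above the minimum at the reactant end of the path, in electronic energy at ωB97M-V/def2-TZVP//B3LYP-D3(BJ)/def2-SVP in the gas phase.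

How far have the bonds come at that saddle point? Judged by how far the bond changes have come at the transition state, 39% on average (under 40% early, over 60% late), the transition state is early; the per cent of the stretch says where it lies on the way, which is another measure.

Do the two bonds change in unison, or does one of them run ahead? Along the path S9-C2 lags behind O5-C6.

At what point does each of them reach half of its change? O5-C6 reaches half of its change at 32% of the stretch of the path in which the bonds change, and S9-C2 reaches half of its change at 50% of that stretch.

Turn once more to S9-C2 and O5-C6. At 98% of the stretch of the path in which the bonds change the electronic energy at B3LYP-D3(BJ)/def2-SVP in the gas phase is 1.5 kcal/mol above the minimum at the reactant end of the path, with S9-C2 at 1.99 Å (bond order 0.88), O5-C6 at 2.51 Å (0.02). From the point at 98% of that stretch the energy has 14.2 kcal/mol yet to fall to the minimum at the product end of the path. The whole step has a reaction energy of -12.7 kcal/mol between the minima at the two ends of the path, in electronic energy at B3LYP-D3(BJ)/def2-SVP in the gas phase.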